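`COC(=O)C[N+:7](=[CH2:5])[O-:2].C=CC[CH:8]=[CH2:9]`

Two bonds have to be made, C5-C9 and O2-C8, in the reaction `COC(=O)C[N+:7](=[CH2:5])[O-:2].C=CC[CH:8]=[CH2:9]>>C=CC[C@H:8]1[O:2][N:7](CC(=O)OC)[CH2:5][CH2:9]1`. C5-N7 drops to a single bond, and C9-C8 drops to a single bond as well.

Take the left side atom by atom. In the nitrone `[CH2:5]=[N+:7]([O-:2])CC(=O)OC`, N7 carries the positive formal charge and O2 the negative one. N7 is double-bonded to the methylene carbon C5, and it also bears a methylene group that leads to the methyl ester. In the partner `C=CC[CH:8]=[CH2:9]`, C8 and C9 are joined by a double bond. C9 is a methylene end and C8 bears the allyl group, whose own double bond is drawn alike on both sides.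

On the right, O2 is bonded to C8 and C5 to C9, while O2 and C5 both stay on N7. The drawn product therefore holds a ring of five atoms: O2, N7, C5, C9 and C8. The allyl group stays on C8, and the chain with the ester group stays on N7.

As drawn, from left to right, this step is a 1,3-dipolar cycloaddition of a nitrone to an alkene.

Two conventions apply from here on. The level is B3LYP-D3(BJ)/def2-SVP in the gas phase, the energies are given in electronic energy and a barrier is counted from the complex of the two partners, unless something else is named. The charges are IAO charges and the bond orders are of Wiberg's kind, in the IAO basis.

Start with the two pairs of atoms that have to bond, C5 with C9 and O2 with C8. What do C5-C9 and O2-C8 measure at a point on the rising side of the path, and what energy stands there? Once 27% of the stretch of the path in which the bonds change lies behind, the electronic energy at B3LYP-D3(BJ)/def2-SVP in the gas phase has come to 9.7 kcal/mol above the complex of the two partners; C5-C9 measures 2.47 Å (bond order 0.15), O2-C8 measures 2.38 Å (0.13).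

The next stop is the saddle point of this endo path. Where does the transition state lie? The transition state lies at 48% of the stretch of the path in which the bonds change.

How far have the two forming bonds come there? Early or late is judged here by the bond orders: on average the two forming bonds have come 37% of their way at the transition state (early under 40%, late over 60%), which makes it early; the place on the way, in per cent of the stretch, is a second measure.

How high does that transition state stand? In the calculation, the saddle point carries a barrier of 13.7 kcal/mol at B3LYP-D3(BJ)/def2-SVP in the gas phase, in electronic energy, above the complex of the two partners. Beside it stands a barrier of 17.9 kcal/mol at ωB97M-V/def2-TZVP//B3LYP-D3(BJ)/def2-SVP in the gas phase, in electronic energy, above the complex of the two partners. The path has a single stage.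

The attention now returns to C5-C9 and O2-C8. What do these two bonds measure at the close of the stretch in which they change? Once 100% of the stretch of the path in which the bonds change lies behind, the electronic energy at B3LYP-D3(BJ)/def2-SVP in the gas phase has come to 21.0 kcal/mol below the complex of the two partners; C5-C9 measures 1.58 Å (bond order 0.97), O2-C8 measures 1.58 Å (0.86).

The point at 100% of that stretch is not the path's end: its energy stands 6.6 kcal/mol above the minimum at the product end of the path. The calculation gives a -27.6 kcal/mol reaction energy at B3LYP-D3(BJ)/def2-SVP in the gas phase, in electronic energy, between the minima at the two ends of the path.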